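Take nothing on trust and read the drawing first: `O=c1o[cH:9][cH:1][cH:4][cH:2]1.c1coc([CH:3]=[CH2:6])c1>>O=C1O[C@@H:9]2[CH:1]=[CH:4][C@H:2]1[C@@H:3](c1ccco1)[CH2:6]2`. The lactone ring on the left has six members. In it C9 sits next to the ring oxygen, C2 sits next to the carbonyl carbon, and C1 and C4 lie between them. On the second partner the furan ring stands on C3, while C6 is a bare methylene end. The step drawn here, read from left to right, is a Diels-Alder reaction of a 2-pyrone with an alkene. Two bonds form, C2-C3 and C9-C6. In the drawing C4-C1 rises to a double bond and C3-C6 drops to a single bond.

What could be foreseen from these structures alone? The forecaster reasoned that the pyrone would be an electron-poor diene with C9 the carbon most ready to accept electrons. It expected the furan ring to push density onto C6. The forecaster argued that donor end would meet acceptor end, so that C9-C6 would change first and C2-C3 would trail. In the forecaster's view the partners would be too weakly polarized for a stepwise zwitterion, and the path should run in one stage. The forecaster reasoned that the orbital gap would be reasonable and that the diene would pay some stabilization on losing its conjugation. It guessed a figure for the barrier on those two points. The forecaster concluded that the transition state would be central.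

Now the calculation, and first its terms: what follows is electronic energy at B3LYP-D3(BJ)/def2-SVP in the gas phase, with each barrier counted from the complex of the two partners, wherever nothing else is named. The bond orders are of Wiberg's kind, in the IAO basis.

Where does the transition state lie? The transition state comes at 39% of the stretch of the path in which the bonds change. And how do C9-C6 and C2-C3 stand at that point? At 39% of the stretch of the path in which the bonds change, the electronic energy at B3LYP-D3(BJ)/def2-SVP in the gas phase is 21.9 kcal/mol above the complex of the two partners, with C2-C3 at 2.56 Å (bond order 0.23), C9-C6 at 1.96 Å (0.52). The blind forecast that the transition state would be central does not hold: the two forming bonds have made 39% of their change in bond order at the transition state, on average: by that measure (under 40% early, over 60% late) it is early; where it lies on the way, in per cent of the stretch, is another measure.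

Does one bond really move first? The blind forecast that C9-C6 would change before C2-C3 along the path holds: along the path C2-C3 lags behind C9-C6. C9-C6 is half changed at 38% of the stretch of the path in which the bonds change, and C2-C3 is half changed at 63% of that stretch.

How many stages does the path have? The blind forecast that the path would run in one stage holds: the path has a single stage.

How high is the climb? The calculation yields a 25.7 kcal/mol barrier above the complex of the two partners, in electronic energy at ωB97M-V/def2-TZVP//B3LYP-D3(BJ)/def2-SVP in the gas phase. Beside it stands a 21.9 kcal/mol barrier above the complex of the two partners, in electronic energy at B3LYP-D3(BJ)/def2-SVP in the gas phase. The blind forecast of 22.0 kcal/mol for the barrier in electronic energy above the complex of the two partners at B3LYP-D3(BJ)/def2-SVP in the gas phase lies 0.1 kcal/mol over the calculated value and counts as a hit.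

And where do C2-C3 and C9-C6 stand then? At 96% of the stretch of the path in which the bonds change, the electronic energy at B3LYP-D3(BJ)/def2-SVP in the gas phase is 4.8 kcal/mol below the complex of the two partners, with C2-C3 at 1.81 Å (bond order 0.81), C9-C6 at 1.55 Å (0.96). At 96% of that stretch the path is not yet at its end: the energy there lies 9.3 kcal/mol above the minimum at the product end of the path. The step has a reaction energy that comes to -14.1 kcal/mol between the minima at the two ends of the path, in electronic energy at B3LYP-D3(BJ)/def2-SVP in the gas phase. B3LYP-D3(BJ)/def2-SVP puts this step's reaction energy too high: on the same geometries ωB97M-V/def2-TZVP gives -21.7 kcal/mol.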